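`CC[CH:7]=[C:2]=O.CC(C)(C)[CH:5]=[C:4]=O`

One ketene carries an ethyl group on C7, the other a tert-butyl group on C5, and each of these two carbons also bears one hydrogen. C7 is double-bonded to C2, and C5 is double-bonded to C4; C2 and C4 each carry one oxygen and no other group. The reaction as drawn is `CC[CH:7]=[C:2]=O.CC(C)(C)[CH:5]=[C:4]=O>>CC[C@H:7]1[C:2](=O)[C@H:5](C(C)(C)C)[C:4]1=O`. The step drawn here, read from left to right, is a [2+2] cycloaddition of two ketenes to a cyclobutane-1,3-dione. Two new bonds join the partners crosswise. C7-C4 forms between the ethyl-bearing carbon of one molecule and the oxygen-bearing carbon of the other. C2-C5 forms the opposite way round, from the oxygen-bearing carbon to the carbon with the tert-butyl group. C7-C2 drops to a single bond, and C5-C4 drops to a single bond. In the product, the four-membered carbon ring has C2 and C4 at opposite corners as ketone carbons, with C7 and C5 at the other two. C7 and C5 are the two stereocentres of the product, each with a hydrogen, its alkyl group and two ring carbons. The barriers told here are electronic energies, all at B3LYP-D3(BJ)/def2-SVP; every barrier is taken from the separated molecules; no structure was relaxed in a solvent model: each such model acts on the gas-phase geometries as they are. For this step a barrier of 14.0 kcal/mol in the gas phase stands beside one of 8.4 kcal/mol in a conductor-like polarizable continuum model of acetonitrile; the shift with the change of medium is -5.6 kcal/mol. Among the steps counted for the class, 45 in all, the median of the shifts is -4.7 kcal/mol, and -6.5 kcal/mol to -3.3 kcal/mol is the span of eight in ten; this step, itself not counted, lies within that span. With a further step of the class in view, take 4.7 kcal/mol off the value in the gas phase, and the result estimates that step's barrier in the conductor-like model of acetonitrile, plus or minus 1.8 kcal/mol (so far does the span reach from its median); the margin takes up the spread of the shift: how near a continuum model comes to a real solvent is another matter. On the present step 14.0 kcal/mol less 4.7 kcal/mol comes out at 9.3 kcal/mol, beside 8.4 kcal/mol computed in the conductor-like model of acetonitrile, and that leaves 0.9 kcal/mol, inside the margin; with nothing taken off the gap would be 5.6 kcal/mol.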